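Next to the metal we first read off the groups on the board: `[RhH:4]<-1(<-[C-:1]#[O+])(<-[CH2:5]=[CH:2]1COC(Nc1c2c([nH]n1)cc(Cl)c(c2)-c1ccccc1)=O)(<-[P](C(C)(C)C)(C(C)(C)C)C(C)(C)C)<-[C-]#[O+]>>[Rh:4]([C@H:2](COC(Nc1n[nH]c2c1cc(-c1ccccc1)c(c2)Cl)=O)[CH3:5])(<-[C-]#[O+])(<-[P](C(C)(C)C)(C(C)(C)C)C(C)(C)C)<-[C-:1]#[O+]` In the starting complex Rh4 carries tri-tert-butylphosphine and two carbon monoxide ligands. Rh4 also holds H4 and, side-on, the alkene carbons C2 and C5, with C5 terminal and C2 bearing a methylene whose oxygen leads to a carbamate on an indazole ring with chlorine and phenyl groups. In kind, the step is an insertion of an alkene into a rhodium-hydrogen bond that gives the branched alkyl. By the drawing, C5-H4 forms, and Rh4-H4 and Rh4-C5 break. At the start the alkene lies across the line from Rh4 to H4, so its turn is part of the climb. The source of the energies and coordinates is OrbMol v2, which is a neural network potential. One arrangement of the ligands was computed.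

The forecaster saw a note on the starting form, the drawing and the kind of step, and no number. It judged the start a crowded, saturated rhodium hydride whose alkene first had to rotate to bring C5 towards H4, giving up some back-donation and pressing against the bulky phosphine. It reasoned that hydrogen then went to terminal C5 while the metal stayed on C2, which set a secondary alkyl beside the very large phosphine and made this branched path somewhat harder than a linear one. It saw partial relief in the carbonyls, which drained the metal, in the phosphine, which loosened the alkene's hold, and in the allylic oxygen, which helped place the metal on C2, and it settled on a moderate barrier. For the product it weighed the new sigma bonds and the release of crowding against an unsaturated secondary alkyl, and it settled on near thermoneutrality, slightly uphill. Finally it placed the saddle point early, with Rh4-H4 only modestly stretched and H4 still far from C5.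

Now the board fills with the calculated path. OrbMol v2 approximates ωB97M-V/def2-TZVPD; a small network taught at this level on like steps corrected the electronic energies. We take the energies first and then walk along the moving atoms. Barriers count from the first minimum, in gas-phase electronic energy. The climb reaches a saddle point 16.0 kcal/mol above the start. The path started from one initial conformer. For the barrier the forecast came to 13.0 kcal/mol, 3.0 kcal/mol too low. The profile also gives 19.5 kcal/mol for the reverse step. The step ends 3.5 kcal/mol below its start. On end minus start the forecaster offered 1.0 kcal/mol, which is 4.5 kcal/mol too high. Zero-point energy is not part of the electronic energies, while a hydrogen moves in this step.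

We follow H4 next. Rh4-H4 moves from 1.55 Å at the start to 1.61 Å in the transition state. The forecast of 1.63 Å for Rh4-H4 at the saddle point proved 0.02 Å too long. C5-H4 runs from 1.57 Å in the transition state to 1.09 Å at the end. The forecast of 1.68 Å for C5-H4 at the saddle came out 0.11 Å too long. Rh4-C5 measures 2.24 Å at the transition state. The angle Rh4-H4-C5 measures 89° at the transition state, and the angle C2-Rh4-H4 is 74° at the saddle point. The alkene carbons and the carbonyl carbon C1 complete the picture. At the start C2-C5 is 1.39 Å, at the saddle point 1.44 Å, at the end 1.53 Å. At the start Rh4-C1 is 1.93 Å, at the transition state 1.95 Å, at the end 1.86 Å.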